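Here is the problem as it is set. We take the rearrangement `N=[C:1]=[N:2][C:7](=O)[OH:4]>>[H]/N=[C:1](/[N:2]=[C:7]=O)[OH:4]`, in which the hydroxyl oxygen O4 changes carbons. We want the height of the barrier above the reactant, and the O4-C1 and C7-O4 distances at the transition state. The saddle point and the energies are the RGD1 data set's: electronic energies at B3LYP-D3/TZVP in the gas phase, each side as the set optimised it. The set assigned the saddle point to this reaction with a trained classifier and reports no path followed from it at a DFT level. Bond orders (Wiberg, IAO basis) and IAO charges are ours, at B3LYP-D3(BJ)/def2-SVP on the set's geometries.

We read the structures. In the reactant, O4 sits on C7, and C7 is joined through N2 to C1. In the product, O4 sits on C1, and C7 belongs to the isocyanate group. So O4-C1 forms and C7-O4 breaks. The reacting atoms C1, N2, C7 and O4 form a ring of four atoms at the transition state.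

What would one expect without a computer? The forecaster reasoned that a four-centre arrangement is costly, and that the oxygen would have to be partly bonded to both carbons at once. It reasoned that the cumulated carbon should accept the oxygen readily, and that a stable isocyanate product should soften the barrier. The forecaster pictured the oxygen bridging the two carbons roughly evenly, with the forming bond expected to be the longer one.

Now the calculation. The climb comes out as a 39.2 kcal/mol barrier above the reactant. On that height: the blind forecast of 35.0 kcal/mol for the barrier came out 4.2 kcal/mol too low. The two sides of the step are set against each other by a reaction energy of -0.1 kcal/mol. The way back has a reverse barrier of 39.3 kcal/mol above the product.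

How is the oxygen placed between its two carbons? The optimised saddle point has O4-C1 at 1.79 Å and C7-O4 at 1.74 Å at the transition state. For the new bond, the forecast of 1.90 Å for O4-C1 came out 0.11 Å too long, which counts as a hit. The forecast of 1.80 Å for C7-O4 came out 0.06 Å too long, which counts as a hit. In bond orders the same picture shows O4-C1 with a bond order of 0.47 and C7-O4 with a bond order of 0.50.

The answer: a barrier of 39.2 kcal/mol above the reactant at B3LYP-D3/TZVP; O4-C1 at 1.79 Å and C7-O4 at 1.74 Å at the transition state.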